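I start with what the forecaster could see. It had the two drawn structures, the list of bonds that change, the method and the medium. It had no energy, no length, no charge. I put myself in the same place.

The reactant is `N#[C:1][CH2:2][NH:6][C:9](N)=[CH2:4]`. The product is `N#[C:1][CH2:4]/[C:9](N)=[NH+:6]\[CH2-:2]`. I read the labels. C1 is the carbon of the cyano group. In the reactant it hangs on the methylene carbon C2. C2 is bonded to N6, N6 to C9, and C9 carries an amino group and the terminal methylene C4. In the product the cyano carbon sits on C4. So C4-C1 forms and C2-C1 breaks. As drawn, the product has a positive formal charge on N6 and a negative one on C2. The reacting atoms C1, C2, N6, C9 and C4 make a ring of five atoms at the transition state.

Now the forecast. The forecaster reasoned that C4 would attack the cyano carbon while C2 would keep the electron pair of the old bond. It expected a charge-separated product to cost a great deal of energy against the neutral reactant. Because the step should be strongly uphill, the forecaster expected a late transition state. It pictured the new bond as already advanced there and the old bond as substantially stretched. The forecaster judged the cyano group a poor migrating group, so that an intrinsic cost would come on top of the thermodynamic one. From these two contributions it guessed its barrier.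

Now I go through the calculation, item by item. I take geometry before energy.

I ask about the new bond. The optimised saddle point has C4-C1 at 1.52 Å at the transition state. For reference, the path ends with C4-C1 at 1.48 Å at the product end of the path. On this distance, the blind forecast of 1.85 Å for C4-C1 at the transition state came out 0.33 Å too long.

Next the old bond. It starts with C2-C1 at 1.47 Å at the reactant end of the path. At the saddle point I find C2-C1 at 2.30 Å at the transition state. The forecast of 2.15 Å for C2-C1 came out 0.15 Å too short, which counts as a hit.

What moves at the saddle point? The structure has a single imaginary frequency of 249i cm-1. In that mode, of the stretching of the two forming and breaking bonds in the imaginary mode, C2-C1 makes up 99%.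

Lengths are one measure. Bond orders are another, and I need a convention for them: charges are IAO charges and bond orders are Wiberg bond orders in the IAO basis, at B3LYP-D3(BJ)/def2-SVP. With that fixed, C4-C1 has made 93% of its change in bond order at the transition state. For the other bond, C2-C1 has made 77% of its change in bond order. I also note that the two forming and breaking bonds have made 85% of their change in bond order on average. As for the shape of the path, the path runs in two stages through a single transition state, with no minimum between them. Where the saddle point lies along the way: the blind forecast that the transition state would be late holds: this is a late transition state.

I check the charge on C2, the atom drawn with the negative formal charge in the product. The calculation assigns -0.16 e on C2 at the reactant end of the path and -0.41 e on C2 at the transition state.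

Energy comes at the end. The convention: barriers are counted from the minimum at the reactant end of the path; unless something else is named they are given in electronic energy, in the gas phase, at ωB97M-V/def2-TZVP//B3LYP-D3(BJ)/def2-SVP. From one end of the path to the other I get a reaction energy of 37.3 kcal/mol in electronic energy between the minima at the two ends of the path at ωB97M-V/def2-TZVP//B3LYP-D3(BJ)/def2-SVP in the gas phase. The climb to the saddle point comes out as a 51.2 kcal/mol barrier in electronic energy above the minimum at the reactant end of the path at ωB97M-V/def2-TZVP//B3LYP-D3(BJ)/def2-SVP in the gas phase. Against that number, the blind forecast of 55.0 kcal/mol for the barrier in electronic energy above the minimum at the reactant end of the path at ωB97M-V/def2-TZVP//B3LYP-D3(BJ)/def2-SVP in the gas phase came out 3.8 kcal/mol too high.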